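The bonds to be made in `[F:1][C:7][F:6].CC(C)(c1ccccc1F)[C:2]#[CH:4]>>CC(C)(c1ccccc1F)[C:2]1=[CH:4][C@@:7]1([F:1])[F:6]` are C7-C4 and C7-C2, and no bond is drawn as broken. On the left, C7 is bonded to F1 and F6 and to nothing else. C2 and C4 are joined by a triple bond. C4 carries a hydrogen atom, and C2 carries a quaternary carbon with two methyl groups and a benzene ring that has a fluorine atom next to its point of attachment. The structure on the right holds a three-membered ring. Its atoms are C2, C4 and C7, and C4-C2 is drawn there as a double bond. Both fluorine atoms remain on C7, and the quaternary carbon remains on C2. The step drawn here, read from left to right, is an addition of a singlet carbene to an alkyne (a cyclopropene forms).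

How high is the saddle point between the two ends of this step? What becomes of that height when the energy comes from another level of theory on the same geometries? What does a continuum medium do to it? And where does the path end in energy? One saddle point carries several numbers, all correct, and each belongs to its stated conditions. What follows is electronic energy at ωB97M-V/def2-TZVP on geometries from B3LYP-D3(BJ)/def2-SVP in the gas phase wherever nothing else is named, with each barrier counted from the separated molecules. On that footing, the step has a barrier in electronic energy above the separated molecules at ωB97M-V/def2-TZVP//B3LYP-D3(BJ)/def2-SVP in the gas phase that comes to 11.7 kcal/mol.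

The first variation keeps every structure in place and exchanges only the method that supplies the energy. With the saddle point and the minima on both sides kept as optimised at B3LYP-D3(BJ)/def2-SVP, the barrier in electronic energy above the separated molecules in the gas phase comes to 5.1 kcal/mol at B3LYP-D3(BJ)/def2-SVP, 9.2 kcal/mol at B3LYP/6-31G(d), 10.1 kcal/mol at M06-2X/def2-TZVP, 11.4 kcal/mol at ωB97X-D/def2-TZVP and 11.7 kcal/mol at ωB97M-V/def2-TZVP. Each comparison below starts from the level of the geometries. Going from B3LYP-D3(BJ)/def2-SVP to B3LYP/6-31G(d)//B3LYP-D3(BJ)/def2-SVP, in electronic energy in the gas phase, raises the barrier, counted from the separated molecules, by 4.1 kcal/mol. For the second method, going from B3LYP-D3(BJ)/def2-SVP to M06-2X/def2-TZVP//B3LYP-D3(BJ)/def2-SVP, in electronic energy in the gas phase, raises the barrier, counted from the separated molecules, by 5.0 kcal/mol. For the third method, going from B3LYP-D3(BJ)/def2-SVP to ωB97X-D/def2-TZVP//B3LYP-D3(BJ)/def2-SVP, in electronic energy in the gas phase, raises the barrier, counted from the separated molecules, by 6.3 kcal/mol.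

The surroundings come last. Going from the gas phase to a conductor-like polarizable continuum model of acetonitrile at B3LYP-D3(BJ)/def2-SVP, in electronic energy, moves the barrier, counted from the separated molecules, by 0.3 kcal/mol, which counts as about the same, and going from the gas phase to a conductor-like polarizable continuum model of toluene at B3LYP-D3(BJ)/def2-SVP, in electronic energy, moves the barrier, counted from the separated molecules, by 0.2 kcal/mol, which counts as about the same. Next, going from the gas phase to the SMD (solvation model based on density) continuum model of acetonitrile at B3LYP-D3(BJ)/def2-SVP, in electronic energy, lowers the barrier, counted from the separated molecules, by 1.9 kcal/mol, and going from the gas phase to the SMD (solvation model based on density) continuum model of toluene at B3LYP-D3(BJ)/def2-SVP, in electronic energy, lowers the barrier, counted from the separated molecules, by 1.8 kcal/mol.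

Beyond the saddle point lies the cyclopropene `CC(C)(C1=CC1(F)F)c1ccccc1F`. The step has a reaction energy of -48.0 kcal/mol in electronic energy between the minima at the two ends of the path at ωB97M-V/def2-TZVP//B3LYP-D3(BJ)/def2-SVP in the gas phase. The path shows a reaction energy of -53.5 kcal/mol in electronic energy between the minima at the two ends of the path at B3LYP-D3(BJ)/def2-SVP in the gas phase.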